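`O=[C:8]([N:2]=[N+:3]=[N-:5])[C:6]1(c2ccccn2)CC1`

Start with the acyl azide as drawn. The carbonyl carbon C8 carries the azide chain through N2, and on its other side it is joined to C6. C6 is a quaternary carbon of a three-membered ring, and it also bears a pyridine ring, attached at the carbon next to the ring nitrogen.

The step is `O=[C:8]([N:2]=[N+:3]=[N-:5])[C:6]1(c2ccccn2)CC1>>[N:5]#[N:3].O=[C:8]=[N:2][C:6]1(c2ccccn2)CC1`.

The step drawn here, read from left to right, is a Curtius rearrangement.

Comparing the two sides, C6-N2 forms while C6-C8 and N2-N3 break, so the ring carbon moves from C8 to N2 and the N3 and N5 pair leaves as dinitrogen. C8-N2 rises to a double bond, and N3-N5 ends as the triple bond of dinitrogen.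

From the structures the forecaster expected C6 to migrate readily. The forecaster reasoned that the bent bonds of a cyclopropane carbon would be easy to redirect toward the nitrogen, which is probably mistaken, as the bond that moves is C6-C8 and not one of the bent ring bonds. It thought the pyridine ring should help carry positive charge on C6, which is probably also mistaken, as that ring is electron-poor. The forecaster assumed that conjugation between carbonyl and azide would give the reactant only modest extra stability. The forecaster concluded that the barrier should lie below that of a simple primary alkyl acyl azide. For the overall energy, the forecaster reasoned that dinitrogen and the isocyanate group would more than repay the lost carbon-carbon bond. It expected the whole step to run downhill in electronic energy.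

Now to the calculation, and first a word on the count: unless something else is named, an energy here is an electronic energy at ωB97M-V/def2-TZVP on geometries from B3LYP-D3(BJ)/def2-SVP in the gas phase, and a barrier is counted from the reactant at its lowest located minimum.

The saddle point carries a barrier in electronic energy above the reactant at its lowest located minimum at ωB97M-V/def2-TZVP//B3LYP-D3(BJ)/def2-SVP in the gas phase that comes to 29.7 kcal/mol.

The blind forecast of 27.0 kcal/mol for the barrier in electronic energy above the reactant at its lowest located minimum at ωB97M-V/def2-TZVP//B3LYP-D3(BJ)/def2-SVP in the gas phase lies 2.7 kcal/mol under the calculated value.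

The path has a starting point of its own, which yields a barrier in electronic energy above the minimum at the reactant end of the path at ωB97M-V/def2-TZVP//B3LYP-D3(BJ)/def2-SVP in the gas phase that comes to 29.7 kcal/mol.

Next comes the choice of method for the same structures. In the calculation, with the saddle point and the minima on both sides kept as optimised at B3LYP-D3(BJ)/def2-SVP, the barrier in electronic energy above the reactant at its lowest located minimum in the gas phase comes to 38.6 kcal/mol at B3LYP-D3(BJ)/def2-SVP, 32.1 kcal/mol at B3LYP-D3(BJ)/def2-TZVP, 32.8 kcal/mol at M06-2X/6-311+G(d,p) and 29.7 kcal/mol at ωB97M-V/def2-TZVP. Staying with the same functional, set against B3LYP-D3(BJ)/def2-SVP, B3LYP-D3(BJ)/def2-TZVP//B3LYP-D3(BJ)/def2-SVP lowers the barrier, counted from the reactant at its lowest located minimum, by 6.5 kcal/mol, both in electronic energy in the gas phase. Moving to a different functional, set against B3LYP-D3(BJ)/def2-SVP, M06-2X/6-311+G(d,p)//B3LYP-D3(BJ)/def2-SVP lowers the barrier, counted from the reactant at its lowest located minimum, by 5.8 kcal/mol, both in electronic energy in the gas phase.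

That leaves where the step leads.

The path ends with a -53.0 kcal/mol reaction energy in electronic energy between the minima at the two ends of the path at ωB97M-V/def2-TZVP//B3LYP-D3(BJ)/def2-SVP in the gas phase.

The geometry method gives a -44.9 kcal/mol reaction energy in electronic energy between the minima at the two ends of the path at B3LYP-D3(BJ)/def2-SVP in the gas phase.

The step overall has a -51.6 kcal/mol reaction energy in electronic energy between the separate, relaxed molecules of the two sides at ωB97M-V/def2-TZVP//B3LYP-D3(BJ)/def2-SVP in the gas phase.

The blind forecast of -26.0 kcal/mol for the reaction energy in electronic energy between the separate, relaxed molecules of the two sides at ωB97M-V/def2-TZVP//B3LYP-D3(BJ)/def2-SVP in the gas phase lies 25.6 kcal/mol over the calculated value.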